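A benzene ring with an ethyl ester group stands next to the reacting atoms of this step: `CCOC(=O)c1ccc[c:1](-[c:3]2[n:5][o:7][c:9](=O)[o:6]2)c1>>CCOC(=O)c1ccc[c:1]([N:5]=[C:3]=[O:6])c1.O=[C:9]=[O:7]`. The step drawn here, read from left to right, is a loss of carbon dioxide from a dioxazolone to an isocyanate (the Lossen type). C1 is the ring carbon that holds the heterocycle, and the ester group stands meta to it. Both ring neighbours of C1 carry hydrogen, and the benzene ring has no further substituent. The five-membered ring on C1 runs from C3 to N5, O7, C9 and O6 and back to C3. C3 is the carbon joined to the benzene ring, and it bears N5 through a double bond and O6 through a single bond. N5 has O7 as its other neighbour, which puts a nitrogen-oxygen single bond in the ring. C9 stands between the two ring oxygens, O7 and O6, and carries a carbonyl oxygen outside the ring. Three single bonds break in this step. C1-C3 breaks, and the benzene ring parts from the heterocycle. N5-O7 breaks inside the ring. C9-O6 breaks on the other side of the ring. One new bond appears: C1-N5 forms. C3-O6 rises to a double bond, and O7-C9 rises to a double bond. On the right, the five-membered ring is gone: N5 now bears the benzene ring, and C3 stands between N5 and O6 with a double bond to each, in `CCOC(=O)c1cccc(N=C=O)c1`. C9 leaves with O7 and its carbonyl oxygen as `O=C=O`. The ethyl ester group is the same on both sides of the arrow. Barriers from the reactant at its lowest located minimum, in electronic energy, in the gas phase, on geometries optimised at B3LYP-D3(BJ)/def2-SVP. This step's barrier reads 49.8 kcal/mol at M06-2X/def2-TZVP and 45.0 kcal/mol at ωB97M-V/def2-TZVP, a move by -4.8 kcal/mol. For that change the class's median is -4.2 kcal/mol over 132 steps computed alike; eight of ten lie between -4.8 kcal/mol and -3.6 kcal/mol; this step lies at the lower edge of that span. For a next step of this class computed alike: add the class's median to the barrier at M06-2X/def2-TZVP and allow for 0.6 kcal/mol: so near the sum came to the barrier at ωB97M-V/def2-TZVP in eight of ten or more of these steps. Held against this step: the sum, 45.6 kcal/mol, lies 0.6 kcal/mol from the barrier at ωB97M-V/def2-TZVP, 45.0 kcal/mol: inside the allowance.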